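Which bonds have to be made and broken in `C[C:9](=[CH2:2])[C:7](c1ccccc1Cl)=[N+:1]=[N-:5]>>C[C:9]1=[C:7](c2ccccc2Cl)[N:1]=[N:5][CH2:2]1`? C2-N5 has to be made, joining the two ends of the chain, and C2-C9 drops to a single bond. As drawn, from left to right, this step is a 1,5-electrocyclisation of a vinyldiazo compound to a 3H-pyrazole. Now read the reactant, `[CH2:2]=[C:9](C)[C:7](=[N+:1]=[N-:5])c1ccccc1Cl`, along that chain: C2, C9, C7, N1, N5. What sits at each atom? C2 is a methylene end with two hydrogens, double-bonded to C9. C9 carries a methyl group. C7 carries a chlorophenyl ring, with the chlorine on the ring carbon next to the point of attachment, and it is double-bonded to N1. N1 has the formal positive charge and N5, the terminal atom, has the formal negative one; N1-N5 is drawn double on both sides of the reaction. And what breaks? No bond breaks: the chain closes on itself. C9-C7 rises to a double bond, and C7-N1 drops to a single bond. In the product, `C[C:9]1=[C:7](c2ccccc2Cl)[N:1]=[N:5][CH2:2]1`, you find a new ring of five atoms, closed by C2-N5: N5 now bears C2, C2 is a ring methylene, and the formal charges are gone. Geometries from B3LYP-D3(BJ)/def2-SVP; on them electronic energies in the gas phase, barriers from the reactant at its lowest located minimum. This step's barrier is 24.5 kcal/mol at B3LYP/def2-SVP and 24.3 kcal/mol at B3LYP-D3(BJ)/def2-SVP: it moves by -0.2 kcal/mol. In its class 99 steps are computed alike, median move -0.3 kcal/mol; between -0.7 kcal/mol and 0.0 kcal/mol fall eight of ten moves: this step lies inside that span. The class's median move is small, -0.3 kcal/mol, so it is the allowance that counts; take the barrier at B3LYP/def2-SVP of a next step computed alike and add the median of its class; the barrier at B3LYP-D3(BJ)/def2-SVP should lie within 0.4 kcal/mol of that: it held in eight of ten or more of these steps. Left as they are, this step's two barriers are 0.2 kcal/mol apart; the sum with the median, 24.2 kcal/mol, is 0.1 kcal/mol off, within the allowance. This step belongs to the 99 steps counted.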